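The methoxy member: `CO[C@@H:8]1[CH2:7][C:9](C(F)(F)F)=[N:1]1>>CO/[CH:8]=[N:1]\[C:9](C(F)(F)F)=[CH2:7]`. The 4-acetylphenyl member: `CC(=O)c1ccc([C@H:8]2[CH2:7][C:9](C(F)(F)F)=[N:1]2)cc1>>CC(=O)c1ccc(/[CH:8]=[N:1]\[C:9](C(F)(F)F)=[CH2:7])cc1`. The two reactions shown share their class: either one, taken from left to right as drawn, is a four-electron ring opening of a 1-azetine.

The two structures differ in one group, the one on C8: the methoxy member carries a methoxy group there, the 4-acetylphenyl member a 4-acetylphenyl group. The left-hand side of each reaction is a four-membered ring with one nitrogen in it and a trifluoromethyl group on one ring carbon. In that ring, N1 is singly bonded to C8, C8 to C7 and C7 to C9, and C9 is doubly bonded to N1; C7 is a methylene carbon, and C9 bears the trifluoromethyl group. The right-hand side of each reaction is an open chain with its atoms in the order C8, N1, C9, C7, ending in a methylene end at C7. Both reactions change the same bonds. C7-C8 breaks, and the ring is gone. C7-C9 rises to a double bond. N1-C8 rises to a double bond. C9-N1 drops to a single bond. The changed group stands directly on C8, an atom whose bonds change, on both sides of each reaction. In the methoxy member the atom attached to C8 is the oxygen, which bears a methyl group. In the 4-acetylphenyl member the atom attached to C8 is a carbon of the phenyl ring, and the acetyl group stands on the ring carbon opposite that one.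

What is compared throughout is the electronic reaction energy in the gas phase; right-hand side less left-hand side, taken between the reactant and the product, each at its lowest located minimum: that is either member's reaction energy; the structures of reactants and products were optimised once, at B3LYP-D3(BJ)/def2-SVP, and both levels use them; a difference of 1.0 kcal/mol or less is too close to call; above that, the lower reaction energy is the more negative or less positive one. At M06-2X/def2-TZVP the reaction energy of the methoxy member is -11.0 kcal/mol and that of the 4-acetylphenyl member -5.3 kcal/mol; the difference comes to 5.7 kcal/mol, and the lower value belongs to the methoxy member. Taken at ωB97M-V/def2-TZVP, the reaction energy is -8.5 kcal/mol in the methoxy member's case and -3.0 kcal/mol in the 4-acetylphenyl member's; the methoxy member's reaction energy is the lower of the two, by 5.5 kcal/mol. The 4-acetylphenyl member's reaction energy less the methoxy member's equals the energy of an exchange on paper, in which the 4-acetylphenyl member's reaction runs forwards and the methoxy member's backwards. Putting ωB97M-V/def2-TZVP in place of M06-2X/def2-TZVP shifts the methoxy member's reaction energy by +2.5 kcal/mol and the 4-acetylphenyl member's by +2.3 kcal/mol; the difference was +5.7 kcal/mol and becomes +5.5 kcal/mol: a change of 0.2 kcal/mol. In this class, where 399 pairs of 336 reactions are counted, a reaction energy shifts by 2.1 kcal/mol in the median, a difference by 0.2 kcal/mol (sizes only); eight in ten differences change by 0.6 kcal/mol at most; ranking is possible at M06-2X/def2-TZVP for 296 pairs: at ωB97M-V/def2-TZVP the ranking comes out the same in 273, opposite in none, too close to call in 23; this pair is part of that count. Looking ahead to the next pair of this class, no correction is applied: the difference at M06-2X/def2-TZVP is taken over at ωB97M-V/def2-TZVP, and eight times out of ten that misses by 0.6 kcal/mol or less; the ranking is kept in 273 of 296 ranked pairs; single reaction energies are shifted at least twice as much, 2.1 kcal/mol against 0.2 kcal/mol in the median; the counts compare one setting with the other and give no verdict on either level. Held against that rule, this pair's difference changes by 0.2 kcal/mol, within the rule's 0.6 kcal/mol; the ranking is the same both times: the methoxy member lies lower at M06-2X/def2-TZVP and at ωB97M-V/def2-TZVP.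

How often such an estimate holds was counted on some computed cases of the class; for further cases it may hold less often.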